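Two groups stand at the ends of the reacting stretch of `C=C/[CH:6]=[CH:7]\[CH:9]=[CH:2]/[CH2:8]c1ccc(F)cc1>>C=C[CH2:6]/[CH:7]=[CH:9]\[CH:2]=[CH:8]\c1ccc(F)cc1`: a para-fluorophenyl group on C8 and a vinyl group on C6. The step drawn here, read from left to right, is a [1,5]-sigmatropic hydrogen shift.

The reactant is an open chain of seven carbons with three double bonds, and its fluorophenyl ring hangs from the saturated end of that chain. C8 is a methylene carbon: it bears H8, a second hydrogen, the ring and C2. C6 is a doubly bonded carbon that carries one hydrogen and the vinyl group, and it is joined to C7 by a double bond drawn cis. C7, C9 and C2 each carry one hydrogen and no substituent, and the double bond C9-C2 is also drawn cis. The vinyl double bond and the fluorine on the ring are drawn alike on both sides of the arrow.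

Five carbons separate the two ends of the shift: C8, C2, C9, C7 and C6. The H8-C8 bond breaks and the H8-C6 bond forms. In the same step, C8-C2 rises to a double bond and C9-C7 rises to a double bond, whereas C2-C9 drops to a single bond and C7-C6 drops to a single bond. New in the product is a methylene carbon at C6, which now holds the former H8, its original hydrogen, C7 and the vinyl group. C8 now bears a single hydrogen and the fluorophenyl ring, and its new double bond to C2 is drawn trans, with the ring across from C9; the new double bond C7-C9 is drawn cis.

On geometries from B3LYP-D3(BJ)/def2-SVP throughout: electronic energies in the gas phase, with barriers from the reactant at its lowest located minimum. This step's barrier reads 39.2 kcal/mol at M06-2X/def2-TZVP and 39.0 kcal/mol at ωB97M-V/def2-TZVP, a move by -0.2 kcal/mol. The class's own record, 502 steps computed alike: a median move of +0.2 kcal/mol, eight of ten from -0.4 kcal/mol to +1.0 kcal/mol: this step lies inside that span. Between M06-2X/def2-TZVP and ωB97M-V/def2-TZVP the class's median move is small, +0.2 kcal/mol: on a next step of this class computed alike it is the allowance that counts: 0.8 kcal/mol around the barrier at M06-2X/def2-TZVP with the median added, as in eight of ten or more of these steps. On this step itself 39.2 kcal/mol with the median added gives 39.4 kcal/mol, 0.4 kcal/mol from the 39.0 kcal/mol at ωB97M-V/def2-TZVP: within that allowance.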